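Bonds to make and break in `C[C@:1]1(C2OCCO2)[CH:9]=[CH:2][CH2:8]1>>C/[C:1](C1OCCO1)=[CH:9]\[CH:2]=[CH2:8]`: C1-C8 breaks, C1-C9 rises to a double bond, C2-C8 rises to a double bond, and C9-C2 drops to a single bond. As drawn, from left to right, this step is an electrocyclic ring opening of a cyclobutene.

The reactant is a four-membered carbocycle, with C1, C9, C2 and C8 going round the ring and the ring double bond between C9 and C2. C1 is a quaternary centre: its four bonds go to C9, C8, a methyl group and a dioxolane ring. The dioxolane is a five-membered ring of two oxygens and three carbons, attached to C1 through the carbon that stands between the two oxygens. C1 is drawn as a stereocentre with one defined configuration. C9 and C2 each carry one hydrogen, and C8 is a methylene group. Both substituents of the ring stand on C1, and the other three ring atoms carry hydrogen alone. No bond of the methyl group or the dioxolane changes in this step.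

In the product the four-membered ring is gone, and a diene stands in its place: the double bonds C1-C9 and C2-C8, joined through the single bond C9-C2. C1 is now an alkene carbon bearing the methyl group and the dioxolane, with its stereocentre gone, and C8 is a terminal methylene. The C1-C9 double bond is drawn with a defined geometry: the methyl group on the same side as C2, the dioxolane on the opposite side.

Barriers from the reactant at its lowest located minimum, in electronic energy, in the gas phase, on geometries optimised at B3LYP-D3(BJ)/def2-SVP. Between M06-2X/def2-TZVP and ωB97M-V/def2-TZVP this step's barrier moves by +0.2 kcal/mol: from 43.1 kcal/mol to 43.3 kcal/mol. For that change the class's median is +0.3 kcal/mol over 208 steps computed alike; eight of ten lie between 0.0 kcal/mol and +0.9 kcal/mol; this step lies inside that span. Between M06-2X/def2-TZVP and ωB97M-V/def2-TZVP the class's median move is small, +0.3 kcal/mol: on a next step of this class computed alike it is the allowance that counts: 0.6 kcal/mol around the barrier at M06-2X/def2-TZVP with the median added, as in eight of ten or more of these steps. Held against this step: the sum, 43.4 kcal/mol, lies 0.1 kcal/mol from the barrier at ωB97M-V/def2-TZVP, 43.3 kcal/mol: inside the allowance.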